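How high is the barrier of this step? Before you answer, look at the drawing.

`[Au+:2]<-1(<-[C:6](#[CH:1]1)CN[C:4](c1c(Cc2ccc(cc2)-c2ccc(F)cc2)c(n[nH]1)C)=[O:3])<-[P:5](c1ccccc1)(c1ccccc1)c1ccccc1>>[Au:2](<-[P:5](c1ccccc1)(c1ccccc1)c1ccccc1)/[CH:1]=[C:6]1/[O:3][C:4](=[NH+]C1)c1c(Cc2ccc(-c3ccc(cc3)F)cc2)c(n[nH]1)C`

Behind the energies and structures stands OrbMol v2, which is a neural network potential.

What sits on the metal? The ligands of Au2 at the start include triphenylphosphine. The other partner at the start is the alkyne C1-C6, whose C1 carries a hydrogen and whose C6 carries a methylene group. Arrows in the drawing mark atoms through which ligands lend electrons to the metal, and neighbouring carbons with arrows are held side-on as one unit. What about the charge? The complex holds a single positive charge in all, and no counterion was included.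

Now follow the chain from C6. The methylene group leads to a nitrogen with one hydrogen, and that nitrogen leads to C4, which carries the carbonyl oxygen O3. C4 also carries a pyrazole ring, and that ring bears a methyl group and a benzyl group with a fluorophenyl ring on it.

Which atoms move? By the drawing, C6-O3 forms while Au2-C6 breaks. What happens here is the attack of an amide oxygen on an alkyne bound to gold. The new ring holds C6, O3, C4, the nitrogen and the methylene carbon, and the drawing of the end puts Au2 on C1.

How far apart are the attacking atoms? C6-O3 is 2.09 Å in the transition structure and 1.47 Å after the step. What becomes of the hold on C6? At the transition state Au2-C6 stands at 2.78 Å; it is 2.28 Å before the step and 3.02 Å after the step. And the bond to C1? Au2-C1 goes from 2.22 Å through 2.11 Å at the transition state to 2.06 Å. The angle Au2-C1-C6 reads 109° in the transition structure, against 77° before the step and 126° after the step. What of the alkyne itself? C1-C6 is 1.22 Å before the step, 1.25 Å in the transition structure and 1.31 Å after the step. And the carbonyl? O3-C4 is 1.21 Å before the step, 1.23 Å at the saddle point and 1.29 Å after the step. And the angle at the metal? The angle P5-Au2-C1 runs from 174° at the saddle point to 177° after the step.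

OrbMol v2 approximates ωB97M-V/def2-TZVPD; a small network taught at this level on like steps corrected the electronic energies. Now turn to the climb itself.

The measure is gas-phase electronic energy, from the starting minimum. How high, then? The step needs a 6.3 kcal/mol barrier. The barrier comes from one starting conformer.

Where does it finish? The end lies 9.1 kcal/mol below the start. From there the system faces a barrier of 15.4 kcal/mol for the way back.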